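`CCOc1ccc[n:9]c1.C/C=C/[CH2:8][Cl:5]`

Notes on this one, for later. Start with what sits on the reacting atoms. N9 is the ring nitrogen of `CCOc1cccnc1`: both its neighbours are ring carbons, and the ethoxy group sits on the ring carbon next but one to it. C8 is the methylene carbon of `C/C=C/[CH2:8][Cl:5]`: it carries Cl5, and on its other side stands a carbon of the chain's carbon-carbon double bond. The ring has six atoms, one of them nitrogen. Both partners are neutral as drawn, and the right-hand side has a positive ring nitrogen and a chloride ion.

As drawn: `CCOc1ccc[n:9]c1.C/C=C/[CH2:8][Cl:5]>>C/C=C/[CH2:8][n+:9]1cccc(OCC)c1.[Cl-:5]`.

As drawn, from left to right, this step is a Menshutkin-type alkylation of an azine at nitrogen by an alkyl halide.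

N9-C8 forms and C8-Cl5 breaks, and those are the two bonds that change.

The forecaster pictured one stage with one transition state and no intermediate. It reasoned that a neutral pair turning into a cation and an anion would have to build up ionic character before the carbon-chlorine bond let go, so it expected a late transition state. C8-Cl5 was expected to stretch before N9-C8 had substantially formed, and the departure of the chloride should lead. The forecaster assumed that the double bond next to C8 and the polar medium would put the barrier slightly below that of a saturated alkyl chloride.

Now the calculation. Unless something else is named, an energy here is an electronic energy at B3LYP-D3(BJ)/ma-def2-SVP (with p functions on hydrogen) in a conductor-like polarizable continuum model of acetonitrile, and a barrier is counted from the complex of the two partners; the geometries were optimised in that medium too. Bond orders are Wiberg bond orders in the IAO basis.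

Take N9 and C8 as the atoms to watch: at 3% of the stretch of the path in which the bonds change the electronic energy at B3LYP-D3(BJ)/ma-def2-SVP (with p functions on hydrogen) in a conductor-like polarizable continuum model of acetonitrile is 4.0 kcal/mol above the complex of the two partners, with N9-C8 at 2.76 Å (bond order 0.03), C8-Cl5 at 1.96 Å (0.82). The blind forecast that the path would run in one stage holds: the path has a single stage.

Where does the transition state lie? The transition state comes at 38% of the stretch of the path in which the bonds change.

How high is it? The calculation gives a barrier in electronic energy above the complex of the two partners at ωB97M-V/def2-TZVP//B3LYP-D3(BJ)/ma-def2-SVP (with p functions on hydrogen) in a conductor-like polarizable continuum model of acetonitrile that comes to 18.4 kcal/mol. The path itself carries a barrier in electronic energy above the complex of the two partners at B3LYP-D3(BJ)/ma-def2-SVP (with p functions on hydrogen) in a conductor-like polarizable continuum model of acetonitrile that comes to 9.5 kcal/mol. The blind forecast of 20.0 kcal/mol for the barrier in electronic energy above the complex of the two partners at B3LYP-D3(BJ)/ma-def2-SVP (with p functions on hydrogen) in a conductor-like polarizable continuum model of acetonitrile was 10.5 kcal/mol too high.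

On its place along the bond changes, the blind forecast that the transition state would be late does not hold: the two forming and breaking bonds have made 39% of their change in bond order at the transition state, on average: by that measure (under 40% early, over 60% late) it is early; where it lies on the way, in per cent of the stretch, is another measure.

Do C8-Cl5 and N9-C8 change together or one after the other? The blind forecast that C8-Cl5 would change before N9-C8 along the path holds: along the path N9-C8 lags behind C8-Cl5. C8-Cl5 is half changed at 33% of the stretch of the path in which the bonds change, while N9-C8 is half changed at 65% of that stretch.

Back at the saddle point, the atoms to read are N9, C8 and Cl5: at 38% of the stretch of the path in which the bonds change the electronic energy at B3LYP-D3(BJ)/ma-def2-SVP (with p functions on hydrogen) in a conductor-like polarizable continuum model of acetonitrile is 9.5 kcal/mol above the complex of the two partners, with N9-C8 at 2.40 Å (bond order 0.19), C8-Cl5 at 2.41 Å (0.40). The point at 38% of that stretch is not the path's end: its energy stands 31.8 kcal/mol above the minimum at the product end of the path. The calculation has a -22.3 kcal/mol reaction energy in electronic energy between the minima at the two ends of the path at B3LYP-D3(BJ)/ma-def2-SVP (with p functions on hydrogen) in a conductor-like polarizable continuum model of acetonitrile. On the same geometries the more reliable ωB97M-V/def2-TZVP gives this step a reaction energy of -15.0 kcal/mol.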